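`Br[C:1]([CH:8]=[CH2:4])=[CH2:2].c1coc([CH:3]=[O:6])n1`

What happens to this ring closure when the group on C3 is changed from 1,3-dioxolan-2-yl to oxazol-2-yl?

Let us start with the bonds in `Br[C:1]([CH:8]=[CH2:4])=[CH2:2].c1coc([CH:3]=[O:6])n1>>Br[C:1]1=[CH:8][CH2:4][C@@H:3](c2ncco2)[O:6][CH2:2]1`: C4-C3 forms and C2-O6 forms. That makes two new bonds, and no atom loses a neighbour. What changes among the old bonds is their order as drawn: C3-O6 drops to a single bond, C1-C2 drops to a single bond, C4-C8 drops to a single bond, and C8-C1 rises to a double bond. Walk around the product and you pass C1, C8, C4, C3, O6 and C2, a ring of six atoms with the bromine on C1.

Now for the one difference. Both reactions start from the diene `[CH2:4]=[CH:8][C:1](=[CH2:2])Br`. The aldehyde is `[O:6]=[CH:3]c1ncco1` in the oxazol-2-yl member and `[O:6]=[CH:3]C1OCCO1` in the 1,3-dioxolan-2-yl member. The group that varies stands on C3 itself, an atom that gains a bond, and C3 is also the carbon that carries O6. That leaves three open questions. How high is each barrier? What happens at C4-C3, the new bond on the carbon with the group? And what happens across the ring at C2-O6, and on O6 itself?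

One convention covers all the energies here: energies are given in electronic energy at ωB97M-V/def2-TZVP//B3LYP-D3(BJ)/def2-SVP in the gas phase and a barrier is counted from the separated molecules, unless something else is named. The members are compared by their exo transition states, and the endo ones are left out. In the calculation, from the 1,3-dioxolan-2-yl member to the oxazol-2-yl member the barrier in electronic energy above the separated molecules at ωB97M-V/def2-TZVP//B3LYP-D3(BJ)/def2-SVP in the gas phase goes up by 4.6 kcal/mol, from 20.9 kcal/mol to 25.5 kcal/mol.

Turning to the two transition states, bond orders are Wiberg bond orders in the IAO basis and charges are IAO charges, at B3LYP-D3(BJ)/def2-SVP. The transition state is central in both members. The group stands on C3, and C4-C3 is the bond to ask about now. At that bond, C4-C3 at the transition state of the oxazol-2-yl member, 2.23 Å, is longer than that bond at the transition state of the 1,3-dioxolan-2-yl member, 2.07 Å. Then cross the ring to the second new bond. Across the ring, C2-O6 at the transition state of the 1,3-dioxolan-2-yl member, 2.03 Å, is longer than that bond at the transition state of the oxazol-2-yl member, 1.89 Å.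

Where does the step end? Computed for the finished ring, the reaction energy in electronic energy between the separate, relaxed molecules of the two sides at ωB97M-V/def2-TZVP//B3LYP-D3(BJ)/def2-SVP in the gas phase for the oxazol-2-yl member, -29.2 kcal/mol, is higher than that for the 1,3-dioxolan-2-yl member, -33.4 kcal/mol.

Back at the transition states, take the charges atom by atom. The two members are about the same in the charge on C4 and the charge on C3, all at the transition state. At C2, the carbon that meets O6, the charge on C2 at the transition state of the 1,3-dioxolan-2-yl member, -0.14 e, is more negative than that at the transition state of the oxazol-2-yl member, -0.11 e. Now to the oxygen itself. The charge on O6 at the transition state of the 1,3-dioxolan-2-yl member, -0.44 e, is more negative than that at the transition state of the oxazol-2-yl member, -0.38 e. Does the charge on O6 go along with the barrier in this pair?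

In this pair the lower barrier in electronic energy above the separated molecules at ωB97M-V/def2-TZVP//B3LYP-D3(BJ)/def2-SVP in the gas phase goes with the more negative charge on O6 at the transition state.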